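The groups on the reacting carbons can be read straight from the drawing: `O=[C:6]=[CH:8]Br.CCO[CH:3]=[CH2:5]>>CCO[C@H:3]1[C@H:8](Br)[C:6](=O)[CH2:5]1`. The step drawn here, read from left to right, is a [2+2] cycloaddition of a ketene with an alkene to a cyclobutanone. On the left stand two molecules. One is bromoketene, `O=[C:6]=[CH:8]Br`: C6 is the ketene carbon, double-bonded to its oxygen and to C8, and C8 carries the bromine and one hydrogen. The other is ethyl vinyl ether, `[CH2:5]=[CH:3]OCC`: C3 carries the ethoxy oxygen and one hydrogen, and C5 is the methylene end of the double bond to C3. On the right stands a single molecule, `CCO[C@@H:3]1[CH2:5][C:6](=O)[C@H:8]1Br`, built on a four-membered ring. C8-C3 is a new bond, and C6-C5 is a new bond. C8-C6 drops to a single bond, and C5-C3 drops to a single bond. C6 is now a ketone carbon between C8 and C5, and the bromine and the ethoxy group stand on neighbouring ring carbons. The drawing fixes the configuration at C3 and at C8. Both levels are run on one set of geometries, from B3LYP-D3(BJ)/def2-SVP; the energies are electronic, in the gas phase; by reaction energy is meant the difference between the separate, relaxed molecules of the two sides. At M06-2X/def2-TZVP this step's reaction energy is -29.1 kcal/mol; at ωB97M-V/def2-TZVP it is -31.6 kcal/mol: a shift of -2.5 kcal/mol. For this class (85 counted steps), the median shift is -2.9 kcal/mol, with eight of ten between -3.6 kcal/mol and -2.5 kcal/mol; this step is among those counted and lies at the upper end of that span. As to a further step of the class, take 2.9 kcal/mol off its reaction energy at M06-2X/def2-TZVP to estimate the one at ωB97M-V/def2-TZVP, give or take 0.7 kcal/mol, that span's farthest reach from its median; the margin tells how well the one level can stand in for the other in this class, not how accurate either is. On this step: -29.1 kcal/mol less 2.9 kcal/mol gives -32.0 kcal/mol, against -31.6 kcal/mol at ωB97M-V/def2-TZVP, a gap of 0.4 kcal/mol, inside the margin.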